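As drawn, `COc1ccc([C:2]#[N+:3][N-:4]C)cc1` carries a benzene ring with a methoxy group on C2 and a methyl group on N4, with N3 between these two atoms. Its partner in the methyl member, `C[C:7]#[CH:1]`, has a methyl group on C7 and a hydrogen on C1. In the methylthio member the partner is `CS[C:7]#[CH:1]`, and a methylthio group takes that place on C7. The methyl member as a whole is `COc1ccc([C:2]#[N+:3][N-:4]C)cc1.C[C:7]#[CH:1]>>COc1ccc(-[c:2]2[n:3][n:4](C)[c:7](C)[cH:1]2)cc1`. Two bonds form in the same step, C2-C1 and N4-C7, and the product `COc1ccc(-[c:2]2[cH:1][c:7](C)[n:4](C)[n:3]2)cc1` holds a five-membered ring. C2-N3 and C1-C7, each drawn as a triple bond at the start, become bonds of that ring.

The one change therefore sits directly on C7, an atom that gains a bond, and the rest of the pair is identical. What does exchanging one group for the other do to the barrier? Does anything happen at the bond that grows from the changed atom, and does anything happen at the bond that grows from the opposite end of the partner? What follows is electronic energy at ωB97M-V/def2-TZVP on geometries from B3LYP-D3(BJ)/def2-SVP in the gas phase, with each barrier counted from the complex of the two partners, wherever nothing else is named. Going from the methyl member to the methylthio member lowers the barrier in electronic energy above the complex of the two partners at ωB97M-V/def2-TZVP//B3LYP-D3(BJ)/def2-SVP in the gas phase by 3.7 kcal/mol, from 11.7 kcal/mol to 8.0 kcal/mol.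

Now the two transition states, taken one bond at a time. The bond orders are of Wiberg's kind, in the IAO basis, at B3LYP-D3(BJ)/def2-SVP. The group stands on C7. The next bond to ask about is N4-C7, and in the calculation N4-C7 at the transition state of the methylthio member, 2.53 Å, is longer than that bond at the transition state of the methyl member, 2.47 Å.

At the opposite end, C1 carries its hydrogen in both members. What do the optimised structures show there, and how far has each new bond come? The methyl member has C2-C1 at 2.32 Å and N4-C7 at 2.47 Å at the transition state of the methyl member. The methylthio member has C2-C1 at 2.30 Å and N4-C7 at 2.53 Å at the transition state of the methylthio member. Set side by side, the two members are about the same in the C2-C1 distance, the share of its change in bond order that C2-C1 has made and the share of its change in bond order that N4-C7 has made, all at the transition state. As for the place of the saddle point along the path, the transition state is early in both members.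

Where does the step end for each member? The reaction energy in electronic energy between the minima at the two ends of the path at ωB97M-V/def2-TZVP//B3LYP-D3(BJ)/def2-SVP in the gas phase for the methylthio member, -109.9 kcal/mol, is lower than that for the methyl member, -108.8 kcal/mol.

One view of the barriers remains, from the method that supplied the geometries. The methyl member has a barrier for the methyl member of 9.6 kcal/mol in electronic energy above the complex of the two partners at B3LYP-D3(BJ)/def2-SVP in the gas phase. The methylthio member has a barrier for the methylthio member of 5.7 kcal/mol in electronic energy above the complex of the two partners at B3LYP-D3(BJ)/def2-SVP in the gas phase.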